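Which bonds have to be made and broken in `C[N:4]=[C:2]=Nc1cccc(Cl)c1.[O:9]=[CH:7][OH:3]>>C[NH:4]/[C:2](=N/c1cccc(Cl)c1)[O:9][CH:7]=[O:3]`, and what does the calculation give for this step?

As drawn, from left to right, this step is an addition of a carboxylic acid to a carbodiimide over a ring of six, giving the O-acylisourea.

Two bonds form, N4-H3 and C2-O9, and one breaks, O3-H3. The left side holds two molecules. In the carbodiimide, C2 is the central carbon, with double bonds to N4 and to a second nitrogen; N4 carries a methyl group, and the second nitrogen carries a phenyl ring with chlorine meta to that nitrogen. The other molecule is formic acid: C7 bears one hydrogen, a double bond to O9 and a single bond to O3, and O3 carries H3. The right side holds one molecule, the O-acylisourea. H3 passes from O3 to N4, which then bears the methyl group, the former H3 and C2. N4-C2 drops to a single bond. O9, the carbonyl oxygen of the acid, is the atom that binds C2. O9-C7 drops to a single bond, and C7-O3 rises to a double bond. In the product, C2 carries N4, O9 and a double bond to the nitrogen with the chlorophenyl ring, and O9 links C2 to the formyl carbon C7.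

By reaction energy is meant the difference between the separate, relaxed molecules of the two sides; all energies are electronic energies in the gas phase; both levels are run on one set of geometries, from B3LYP-D3(BJ)/def2-SVP. The reaction energy of this step is -15.7 kcal/mol at B3LYP/def2-SVP, -20.6 kcal/mol at B3LYP-D3(BJ)/def2-SVP, a shift of -4.9 kcal/mol. In this class, with 71 steps counted, the shift has its median at -5.4 kcal/mol; -6.2 kcal/mol to -4.8 kcal/mol holds eight of ten; this step, not one of those counted, lies inside that span. For a further step of this class, take 5.4 kcal/mol off the value at B3LYP/def2-SVP, and the result estimates that step's reaction energy at B3LYP-D3(BJ)/def2-SVP, with a margin of 0.8 kcal/mol, that span's farthest reach from its median; what the margin covers is the shift's spread among the counted steps, not the error of either level. Applied to this step, the rule turns -15.7 kcal/mol into -21.1 kcal/mol (less 5.4 kcal/mol); the value computed at B3LYP-D3(BJ)/def2-SVP is -20.6 kcal/mol, 0.5 kcal/mol away, inside the margin; without the median shift the two values lie 4.9 kcal/mol apart.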